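`C[C@H:1]1[CH:5]=[C:7](c2cccc(Cl)c2)[CH2:3][N:9]=[N:4]1`

The bonds to be broken are C1-N4 and C3-N9, and no bond forms between atoms that are unbonded in the reactant, as the labelled reaction displays: `C[C@H:1]1[CH:5]=[C:7](c2cccc(Cl)c2)[CH2:3][N:9]=[N:4]1>>C/[CH:1]=[CH:5]/[C:7](c1cccc(Cl)c1)=[CH2:3].[N:9]#[N:4]`. The step drawn here, read from left to right, is a retro-Diels-Alder loss of dinitrogen from a 3,6-dihydropyridazine to a diene.

The reactant `C[C@H:1]1[CH:5]=[C:7](c2cccc(Cl)c2)[CH2:3][N:9]=[N:4]1` is a six-membered ring of four carbon atoms and two nitrogen atoms. Going round the ring from C1, the atoms run C5, C7, C3, N9 and N4, and N4 is bonded back to C1. Two double bonds stand in this ring: C5-C7 between two carbons, and N9-N4 between the two nitrogens. The remaining ring bonds, C1-C5, C7-C3, C3-N9 and C1-N4, are drawn single.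

The reacting atoms bear different groups. C1 carries a methyl group and one hydrogen, and it is a stereocentre as drawn. C5 carries one hydrogen and stands between C1 and C7. C7 carries a chlorophenyl group, with the chlorine meta to the aryl carbon bonded to C7, and it stands between C5 and C3. C3 is a methylene carbon with two hydrogens. N9 and N4 carry no substituent: each is bonded only to the other nitrogen and to one ring carbon. The two breaking bonds therefore differ as drawn: C1-N4 starts from a carbon bearing a methyl group, and C3-N9 starts from a methylene carbon. The chlorophenyl group stands next to C3 and two bonds away from C1.

One reactant gives two products. N9 and N4 leave as dinitrogen `[N:9]#[N:4]`, and N9-N4 becomes the triple bond of that molecule. The four ring carbons remain joined as an open chain in the diene `[CH2:3]=[C:7](/[CH:5]=[CH:1]/C)c1cccc(Cl)c1`. Within that chain, C1-C5 rises to a double bond, C7-C3 rises to a double bond, and C5-C7 drops to a single bond. The double bond at C1 and C5 is drawn trans, with the methyl group and C7 on opposite sides. C3 is now a terminal methylene end, and the stereocentre at C1 is lost. The methyl group and the chlorophenyl group are carried through unchanged as drawn.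

Energies are electronic, at B3LYP-D3(BJ)/def2-SVP in the gas phase, counted from the minimum at the reactant end of the path; how far a bond has come means the share made of its change in Wiberg bond order between the path's two ends. The step has a barrier of 9.0 kcal/mol and a reaction energy of -31.2 kcal/mol. The saddle point has C1-N4 at 1.90 Å (bond order 0.53) and C3-N9 at 1.76 Å (bond order 0.64). There the two breaking bonds have come 38% of their way on the mean; in its class, 274 steps computed alike, the median is 38% and eight of ten lie between 35% and 41%: this step lies inside that span. Up to a reaction energy of -31.5 kcal/mol, their median, these steps make up the more downhill half, with saddle points at a median of 38%; the other half at 39%: within a point of each other: in this class the two halves do not part; this step is of the less downhill half. Three classes computed alike, in the order of their median reaction energies, each with that median and with the median of how far the bonds have come at its saddle points: this step's class, 274 steps: -31.5 kcal/mol, 38%; a 1,3-dipolar cycloaddition of a diazo compound to an alkene, 657 steps: -23.3 kcal/mol, 34%; a four-electron ring opening of a 1-azetine, 284 steps: -6.2 kcal/mol, 46%. In this step's class the bonds have come within 3 points of the class's median in eight of ten or more of the steps: so much to allow for on a next step of the class. At the more reliable ωB97M-V/def2-TZVP the median reaction energy for the 1,3-dipolar cycloaddition of a diazo compound to an alkene would be about -31 kcal/mol in place of -23.3 kcal/mol.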